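`c1ccc([C:6]#[N+:1][CH2-:8])cc1.FC(F)(F)OC[C:9]#[CH:5]>>FC(F)(F)OC[C:9]1=[CH:5][CH2:8][N:1]=[C:6]1c1ccccc1`

`c1ccc([C:6]#[N+:1][CH2-:8])cc1.FC(F)(F)C[C:9]#[CH:5]>>FC(F)(F)C[C:9]1=[CH:5][CH2:8][N:1]=[C:6]1c1ccccc1`

Taken from left to right as drawn, the one reaction is a 1,3-dipolar cycloaddition of a nitrile ylide to an alkyne and so is the other.

The trifluoromethoxy member and the trifluoromethyl member have the same nitrile ylide on their left-hand side: a phenyl group on C6, a carbon-nitrogen triple bond between C6 and N1, and a methylene end, C8, on N1. As drawn, N1 carries the positive formal charge and C8 the negative one. The second molecule on the left-hand side of each member is a terminal alkyne, with C9 triple-bonded to C5, one hydrogen on C5 and a methylene carbon on C9. The right-hand side of each reaction is one molecule, built around a five-membered ring of C6, C9, C5, C8 and N1.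

The changes between the two sides are the same in both members. Two bonds form, C6-C9 and C8-C5, and they close the ring. C9-C5 is a triple bond on the left-hand side and a double bond on the right-hand side, and the carbon-nitrogen triple bond of the ylide is a double bond on the right-hand side. No pair of atoms bonded on the left-hand side is unbonded on the right-hand side, and both formal charges are gone.

The changed group stands on the methylene carbon attached to C9: in the trifluoromethoxy member it is a trifluoromethoxy group, bonded through its oxygen atom, and in the trifluoromethyl member a trifluoromethyl group, bonded through its carbon atom. On both sides of both reactions, that group stands neither on an atom whose bonds change nor next to one: the methylene carbon lies between it and C9, a ring atom on the right-hand side.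

The structures of reactants and products were optimised once, at B3LYP-D3(BJ)/def2-SVP, and their harmonic frequencies come from that level too; lower means more negative or less positive, and a lower member is named only where the two differ by more than 1.0 kcal/mol; only the kind of energy changes; level and medium stay B3LYP-D3(BJ)/def2-SVP and the gas phase; right-hand side less left-hand side, taken between the separate, relaxed molecules of the two sides: that is either member's reaction energy; in the free energies the temperature is 298.15 K and each molecule is an ideal gas at 1 atm; two molecules end as one in both reactions: translation and rotation are given up for vibration, a loss of entropy that the free energy counts and the electronic energy does not.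

The trifluoromethoxy member's reaction energy in electronic energy amounts to -95.9 kcal/mol, the trifluoromethyl member's to -92.9 kcal/mol; the difference comes to 3.0 kcal/mol, and the lower value belongs to the trifluoromethoxy member.

In free energy, -75.4 kcal/mol is computed as the reaction energy of the trifluoromethoxy member, -73.0 kcal/mol as that of the trifluoromethyl member; the two differ by 2.4 kcal/mol, with the trifluoromethoxy member the lower.

Run the trifluoromethyl member's reaction forwards and the trifluoromethoxy member's backwards, on paper: the energy of that exchange is the trifluoromethyl member's reaction energy less the trifluoromethoxy member's.

The step from electronic energy to free energy changes the reaction energy of the trifluoromethoxy member by +20.5 kcal/mol and that of the trifluoromethyl member by +19.9 kcal/mol; the difference reads +3.0 kcal/mol in electronic energy and +2.4 kcal/mol in free energy and so changes by 0.6 kcal/mol.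

In this class, where 175 pairs of 187 reactions are counted, this change of the kind of energy shifts a reaction energy by 19.3 kcal/mol and the difference within a pair by 0.4 kcal/mol, median sizes; in eight pairs out of ten the difference changes by at most 0.8 kcal/mol; of 99 pairs with a lower member in electronic energy, that member is still the lower in free energy in 82, the other one in none, and the call is too close in 17; this pair was itself counted.

On a further pair from this class, the difference in free energy can be put equal to the one in electronic energy, a rule that is off by 0.8 kcal/mol or less eight times out of ten; in 82 of the 99 ranked pairs the lower member stays the same; for a single reaction energy the median shift is 19.3 kcal/mol, two times the difference's 0.4 kcal/mol or more; the accuracy of the harmonic treatment is not what these counts test.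

The rule, applied to this pair, misses by 0.6 kcal/mol, within the 0.8 kcal/mol allowed; in electronic energy as in free energy, the lower reaction energy belongs to the trifluoromethoxy member.

How often such an estimate holds was counted on some computed cases of the class; for further cases it may hold less often.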